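`C=C/[CH:8]=[N+:6](/C)[CH2-:4].N#CC[CH:2]=[CH2:3]>>C=C[C@@H:8]1[N:6](C)[CH2:4][C@H:2](CC#N)[CH2:3]1`

`C/[N+:6]([CH2-:4])=[CH:8]/[C:1](C)=O.N#CC[CH:2]=[CH2:3]>>C[N:6]1[CH2:4][C@H:2](CC#N)[CH2:3][C@@H:8]1[C:1](C)=O`

The two reactions shown share their class: either one, taken from left to right as drawn, is a 1,3-dipolar cycloaddition of an azomethine ylide to an alkene.

The vinyl member and the acetyl member differ at one place: the group on C8, a vinyl group in the one and an acetyl group in the other, attached through its carbonyl carbon C1. On the left-hand side of each reaction stand two molecules: the azomethine ylide, whose chain C4, N6, C8 carries a formal negative charge on C4 and a formal positive charge on N6, and the alkene, whose C2 bears a cyanomethyl group. On the right-hand side stands one neutral molecule with a ring of five atoms: N6, C4, C2, C3 and C8. Two bonds form, the same in both members: C8-C3 and C4-C2. No pair of atoms bonded on the left-hand side is separated on the right-hand side. C3-C2 drops to a single bond, and C8-N6 drops to a single bond. The changed group sits directly on C8, an atom whose bonds change, on both sides of each reaction; on the right-hand side C8 is the ring atom between N6 and C3.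

Neither the level nor the medium changes: each number is a reaction energy at B3LYP-D3(BJ)/def2-SVP in the gas phase; the structures of reactants and products were optimised once, at B3LYP-D3(BJ)/def2-SVP, and their harmonic frequencies come from that level too; right-hand side less left-hand side, taken between the separate, relaxed molecules of the two sides: that is either member's reaction energy; reaction energies are ranked with their signs, the more negative being the lower, and not ranked at 1.0 kcal/mol or less apart; free energy is meant at 298.15 K, with each molecule as an ideal gas at 1 atm; where two molecules become one, the free motion of two is traded for vibration in one, and the entropy so lost puts the reaction energy in free energy above the electronic one.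

The vinyl member's reaction energy in electronic energy amounts to -62.8 kcal/mol, the acetyl member's to -52.5 kcal/mol: the vinyl member is lower in reaction energy by 10.3 kcal/mol.

Taken in free energy, the reaction energy is -43.5 kcal/mol in the vinyl member's case and -34.6 kcal/mol in the acetyl member's; the difference comes to 8.9 kcal/mol, and the lower value belongs to the vinyl member.

On paper, the acetyl member's reaction forwards and the vinyl member's backwards add up to an exchange, whose energy is the acetyl member's reaction energy less the vinyl member's.

The vinyl member's reaction energy shifts by +19.3 kcal/mol between electronic energy and free energy; the acetyl member's shifts by +17.9 kcal/mol; the difference between the two changes by 1.4 kcal/mol, from +10.3 kcal/mol to +8.9 kcal/mol.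

From 354 reactions of this class 381 pairs were formed and counted: the median shift of a reaction energy is 18.6 kcal/mol in size, the median change of a difference 0.5 kcal/mol; eight in ten differences change by 1.0 kcal/mol or less; a lower member is named in electronic energy in 298 pairs; in free energy that member stays lower in 278, gives way in none, and the call is too close in 20; that count includes this pair.

If a further pair from the class is to be judged, take the difference as it stands in electronic energy and use that value in free energy: eight pairs out of ten stay within 1.0 kcal/mol; of the 298 ranked pairs the ranking survives in 278; for a single reaction energy the median shift is 18.6 kcal/mol, two times the difference's 0.5 kcal/mol or more; what is measured is the change of the kind of energy, not the error of the harmonic treatment.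

In this pair the difference changes by 1.4 kcal/mol, outside the rule's 1.0 kcal/mol; the vinyl member stays the lower member, in electronic energy and in free energy.

How often such an estimate holds was counted on some computed cases of the class; for further cases it may hold less often.

With the geometries unchanged, a better level, ωB97M-V/def2-TZVP, gives electronic reaction energies of -70.7 kcal/mol for the vinyl member and -57.9 kcal/mol for the acetyl member.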